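`COC/[N:3]=[C:8](\C)[O:5][C:2](C)=O>>COC[N:3]([C:8](C)=[O:5])[C:2](C)=O`

`C[C:2](=O)[O:5]/[C:8](C)=[N:3]/C1OCCO1>>C[C:2](=O)[N:3](C1OCCO1)[C:8](C)=[O:5]`

One class holds both reactions shown: taken from left to right as drawn, either one is a Mumm rearrangement.

The single change between the two structures is the group on N3: methoxymethyl in the methoxymethyl member, 1,3-dioxolan-2-yl in the 1,3-dioxolan-2-yl member. On the left-hand side of each reaction stands one molecule with a double bond between N3 and C8. C8 also carries a methyl group and O5, and O5 links C8 to C2, the carbonyl carbon of an acetyl group. The right-hand side is again one molecule: N3 carries two acetyl groups, one built on C8 and one on C2, beside the varied group. In both members the right-hand side has a new bond N3-C2 that the left-hand side lacks, and O5-C2 is gone. C8-O5 rises to a double bond, and C8-N3 drops to a single bond. On both sides the varied group is bonded through one of its carbons to N3, directly on an atom whose bonds change. In the methoxymethyl group that carbon is a methylene bearing the methoxy oxygen. In the 1,3-dioxolan-2-yl group it is a ring carbon bearing both ring oxygens. That ring has five atoms: three carbons and two oxygens.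

The four reaction energies are electronic energies, computed at B3LYP-D3(BJ)/def2-SVP; either member's reaction energy is a difference between the reactant and the product, each at its lowest located minimum: right-hand side less left-hand side; a difference of 1.0 kcal/mol or less is too close to call; above that, the lower reaction energy is the more negative or less positive one; structures are not part of the comparison: reactants and products are the gas-phase ones in both media. In the gas phase the methoxymethyl member shows a reaction energy of -20.4 kcal/mol, the 1,3-dioxolan-2-yl member one of -16.4 kcal/mol, so that the methoxymethyl member lies 4.0 kcal/mol lower. The methoxymethyl member has a reaction energy of -20.5 kcal/mol in a conductor-like polarizable continuum model of acetonitrile, the 1,3-dioxolan-2-yl member one of -15.7 kcal/mol, so that the methoxymethyl member lies 4.8 kcal/mol lower. The 1,3-dioxolan-2-yl member's reaction energy less the methoxymethyl member's equals the energy of an exchange on paper, in which the 1,3-dioxolan-2-yl member's reaction runs forwards and the methoxymethyl member's backwards. From the gas phase to the conductor-like model of acetonitrile, -0.1 kcal/mol is the shift of the methoxymethyl member's reaction energy and +0.7 kcal/mol that of the 1,3-dioxolan-2-yl member's; the difference reads +4.0 kcal/mol in the gas phase and +4.8 kcal/mol in the conductor-like model of acetonitrile and so changes by 0.8 kcal/mol. In this class, where 136 pairs of 109 reactions are counted, a pair's difference changes by a median of 0.7 kcal/mol, against 0.9 kcal/mol for a reaction energy alone, both as sizes; in eight pairs out of ten the change is 1.2 kcal/mol or less; 96 pairs can be ranked in the gas phase, and in the conductor-like model of acetonitrile the ranking is unchanged in 92, reversed in none and lost, as too close, in 4; that count includes this pair. If a further pair from the class is to be judged, the difference in the conductor-like model of acetonitrile can be put equal to the one in the gas phase, a rule that is off by 1.2 kcal/mol or less eight times out of ten; in 92 of the 96 ranked pairs the lower member stays the same; for a single reaction energy the median shift is 0.9 kcal/mol, above the difference's 0.7 kcal/mol yet under two times that; the 1.2 kcal/mol reflects how the differences scatter, not how accurate the continuum model is. For this pair the rule is off by 0.8 kcal/mol, a miss within the 1.2 kcal/mol that covers eight pairs in ten; in the gas phase as in the conductor-like model of acetonitrile, the lower reaction energy belongs to the methoxymethyl member.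

How often such an estimate holds was counted on some computed cases of the class; for further cases it may hold less often.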